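Start with the groups around the reacting carbons. The diene `C1CC1[C:2]([CH:9]=[CH2:6])=[CH2:1]` carries a cyclopropyl ring on C2, one of its two inner carbons; the other inner carbon, C9, bears only hydrogen, and both ends, C1 and C6, are plain methylene groups. The partner `N#C/[CH:4]=[CH:7]/Cl` is an alkene with a cyano group on C4 and a chlorine on C7, placed trans across the double bond.

The product `N#C[C@@H:4]1[CH2:1][C:2](C2CC2)=[CH:9][CH2:6][C@H:7]1Cl` shows what has to happen. C6-C7 forms and C1-C4 forms, so a cyclohexene ring closes. C9-C2 rises to a double bond. C6-C9 drops to a single bond, C2-C1 drops to a single bond, and C7-C4 drops to a single bond. The cyano-bearing carbon is joined to the methylene end next to the cyclopropyl-bearing carbon, and the chlorine-bearing carbon to the other end. At the saddle point the reacting atoms form a ring of six, and the approach located is the exo one. The saddle point and the minima on both sides were optimised at B3LYP-D3(BJ)/def2-SVP; every other level named below is a single point on those structures.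

What a synthetic chemist wants from such a result is a barrier, and a barrier always belongs to some level. How high is this one at the level that found the structures? What do the other three levels make of the same structures? By how much does each differ from the starting value?

A word on conventions comes before any number: energies are given in electronic energy at B3LYP-D3(BJ)/def2-SVP in the gas phase, unless something else is named, and a barrier is counted from the separated molecules.

As for the height of the saddle point, keeping the structures of the saddle point and of the minima on both sides as B3LYP-D3(BJ)/def2-SVP gave them, the barrier in electronic energy above the separated molecules in the gas phase is 12.2 kcal/mol at B3LYP-D3(BJ)/def2-SVP, 22.3 kcal/mol at B3LYP/6-31G(d), 22.6 kcal/mol at B3LYP/def2-SVP and 19.2 kcal/mol at ωB97M-V/def2-TZVP.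

The reaction energies deserve a paragraph to themselves. At the geometry's own level the ring closure comes with a reaction energy of -49.3 kcal/mol in electronic energy between the separate, relaxed molecules of the two sides at B3LYP-D3(BJ)/def2-SVP in the gas phase. Next in line stands a reaction energy of -40.6 kcal/mol in electronic energy between the separate, relaxed molecules of the two sides at B3LYP/6-31G(d)//B3LYP-D3(BJ)/def2-SVP in the gas phase. With the other basis set the calculation has a reaction energy of -40.4 kcal/mol in electronic energy between the separate, relaxed molecules of the two sides at B3LYP/def2-SVP//B3LYP-D3(BJ)/def2-SVP in the gas phase. The last of the four returns a reaction energy of -50.8 kcal/mol in electronic energy between the separate, relaxed molecules of the two sides at ωB97M-V/def2-TZVP//B3LYP-D3(BJ)/def2-SVP in the gas phase.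

Now the shifts in the barrier against the geometry's own level, in the same order of levels. In electronic energy in the gas phase, the change from B3LYP-D3(BJ)/def2-SVP to B3LYP/6-31G(d)//B3LYP-D3(BJ)/def2-SVP raises the barrier, counted from the separated molecules, by 10.1 kcal/mol. In electronic energy in the gas phase, the change from B3LYP-D3(BJ)/def2-SVP to B3LYP/def2-SVP//B3LYP-D3(BJ)/def2-SVP raises the barrier, counted from the separated molecules, by 10.5 kcal/mol. In electronic energy in the gas phase, the change from B3LYP-D3(BJ)/def2-SVP to ωB97M-V/def2-TZVP//B3LYP-D3(BJ)/def2-SVP raises the barrier, counted from the separated molecules, by 7.0 kcal/mol.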